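Here is the step you brought me: `[Pd:1]<-1([Br:4])(<-[P:2](C)(c2ccccc2)C)([c:6]2cc(ccc2)NN2C(=O)[C@@](C)(CCC)CC2=O)<-[CH2:3]=[CH:5]1C(=O)OC>>[Pd:1]<-1<-2(<-[P:2](c3ccccc3)(C)C)([C@@H:5](C(=O)OC)[CH2:3][c:6]32cc(cc[cH]31)NN1C(=O)C[C@](C)(CCC)C1=O)[Br:4]`. How high is the barrier of this step, you ask? Begin at the far end of the start form, at the five-membered ring with its two carbonyl groups, where one ring carbon bears a methyl and a propyl group. The ring nitrogen is bonded to a second nitrogen, and that nitrogen to a benzene ring, which reaches the metal through C6. In the starting complex Pd1 carries dimethylphenylphosphine and bromide. Pd1 also holds the alkene C5-C3 side-on, and C5 carries a methyl ester. The step is the shift of an aryl carbon from palladium to a bound alkene. In the drawing C6-C3 forms while Pd1-C3 breaks and Pd1-C6 loosens. The source of energies and geometries is OrbMol v2, a neural network potential. At the start C6 stands across Pd1 from Br4, at the end C5 from P2, and no rearranged form was computed. This is a single step of the cycle, from a complex taken as formed. At the start the alkene already lies in the plane of the other ligands, and the cost of turning it from an upright form is not counted. The ring that moved stays on Pd1 at the end, side-on through C6 and its neighbour.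

The forecaster was given the drawing, the kind of step, the method and a note on the starting form, but no number. The forecaster read a neutral square plane in which the alkene needed no turning, and pictured a simple four-centre migration, with C6 sliding onto the terminal carbon C3 while C5 stayed on palladium as the new alkyl carbon. It took the ester as making the alkene a good acceptor, held firmly by back-donation yet with C3 open to attack by the migrating aryl group. Attack at the unsubstituted end avoided crowding, it reasoned, and left the metal on the carbon stabilised by the ester. A neutral bromide complex, it judged, should cost somewhat more than a cationic one, while the compact phosphine and the remote imide-bearing substituent hardly mattered. It saw a carbon-carbon sigma bond replacing an alkene pi bond, with side-on contact from the arene filling the vacant site, and called the step clearly downhill. The saddle it placed early to central, with Pd1-C6 only slightly stretched, as the aryl group stayed bound while it migrated.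

Now to what the calculation found, beginning with the atoms that move. C6-C3 is 2.66 Å in the first minimum, 1.98 Å at the transition state and 1.52 Å in the second minimum. For C6-C3 at the saddle point the guess came to 2.05 Å, 0.07 Å too long. In the first minimum Pd1-C6 is 2.01 Å, at the transition state 2.10 Å. For Pd1-C6 at the saddle point the guess, 2.10 Å, equals what was computed. Pd1-C3 is 2.37 Å in the first minimum, 2.32 Å at the saddle point and 2.74 Å in the second minimum. C5-C3 goes from 1.35 Å in the first minimum to 1.42 Å in the transition structure and to 1.52 Å in the second minimum. The angle C6-Pd1-C5 passes from 108° in the first minimum to 90° at the saddle. The other contacts on the metal follow. Pd1-C5 moves from 2.12 Å in the transition structure to 2.07 Å in the second minimum. In the first minimum Pd1-P2 is 2.27 Å, at the transition state 2.32 Å, in the second minimum 2.40 Å. OrbMol v2 aims to copy ωB97M-V/def2-TZVPD, and a small network taught at this level on like steps corrected the electronic energies. Pd1-Br4 reads 2.48 Å in the transition state, against 2.55 Å in the first minimum and 2.45 Å in the second minimum. Barriers are counted from the starting form, as gas-phase electronic energy. The answer to your question is an activation barrier of 9.8 kcal/mol. One initial conformer underlies the barrier. For the barrier the guess stood at 14.0 kcal/mol, 4.2 kcal/mol too high. The second minimum faces a return barrier of 23.4 kcal/mol. The end lies 13.6 kcal/mol below the start. On the end minus the start the forecaster offered -16.0 kcal/mol, which is 2.4 kcal/mol too low.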